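Start with the groups on the reacting atoms, in this drawing: `C[c:5]1[n:9][n:6][cH:8][n:11][n:1]1.CS[C:3]#[C:7]C>>CS[C:3]1=[C:7](C)[C@H:8]2[N:6]=[N:9][C@:5]1(C)[N:1]=[N:11]2`. As drawn, from left to right, this step is a Diels-Alder reaction of an azine with an alkyne. What sits at the reacting atoms? On the left you see a six-membered ring of two carbons and four nitrogens. C5 carries a methyl group and C8 carries a hydrogen; N9 and N6 link them on one side of the ring, N1 and N11 on the other. The second molecule is an alkyne: C3 carries a methylthio group through its sulfur, and C7 carries a methyl group. And on the right? You have one bicyclic molecule with C5 and C8 as bridgeheads, joined by three bridges of two atoms each: C3-C7, N9-N6 and N1-N11. Which bonds are new? Two of them, C5-C3 and C8-C7. Which are gone? As drawn, no bond breaks. C3-C7 is a triple bond in the alkyne and a double bond in the product. The product has N9-N6 and N1-N11 drawn as double bonds, and C5-N1, C5-N9, N6-C8 and N11-C8 drawn as single bonds. C5 now has its methyl group, C3, N9 and N1 as neighbours; C8 has its hydrogen, C7, N6 and N11. The comparison is of electronic energies in the gas phase; each reaction energy is taken between the separate, relaxed molecules of the two sides; the two levels differ in how the energy is computed, not in the structures: the geometries are those of B3LYP-D3(BJ)/def2-SVP. At B3LYP-D3(BJ)/def2-SVP this step's reaction energy is -39.2 kcal/mol; at B3LYP-D3(BJ)/def2-TZVP it is -33.4 kcal/mol, a shift of +5.8 kcal/mol. In this class, with 182 steps counted, the median shift is +5.2 kcal/mol and eight of ten fall between +4.1 kcal/mol and +6.1 kcal/mol; among those counted, this step lies inside that span. On a further step of the class, the estimate of the reaction energy at B3LYP-D3(BJ)/def2-TZVP is the value at B3LYP-D3(BJ)/def2-SVP plus 5.2 kcal/mol; 1.1 kcal/mol is the margin, that span's farthest reach from its median; the margin tells how well the one level can stand in for the other in this class, not how accurate either is. For this step the rule yields -39.2 kcal/mol plus 5.2 kcal/mol, that is -34.0 kcal/mol; the value computed at B3LYP-D3(BJ)/def2-TZVP is -33.4 kcal/mol; the two values lie 0.6 kcal/mol apart, inside the margin; if the 5.2 kcal/mol is left out, the gap comes to 5.8 kcal/mol.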